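The question: for the reaction `COC(=O)[C:9](C)=[N+:8]=[N-:2].COC[C:4](C)=[S:6]>>COC[C@:4]1(C)[N:2]=[N:8][C@:9](C)(C(=O)OC)[S:6]1`, trace the path from the reactant end to the product end, and state where the transition state lies, how high the barrier is and in what order the bonds change.

As drawn, from left to right, this step is a 1,3-dipolar cycloaddition of a diazo compound to a thiocarbonyl group.

At the reactant end the diazo partner has C9 carrying a methyl group and the ester group, with C9 doubly bonded to N8 and N8 doubly bonded to N2; the formal charges are positive on N8 and negative on N2. The thiocarbonyl partner has C4 carrying a methyl group and a methoxymethyl group, with C4 doubly bonded to S6. C9 and S6 stand in different molecules, and so do N2 and C4. The product holds a ring of five atoms: C4, N2, N8, C9 and S6. Reading the two sides against each other, two bonds form, C9-S6 and N2-C4. C9-N8 drops to a single bond, and S6-C4 drops to a single bond. N8-N2 is drawn double on both sides. The ester group stays on C9 and the methoxymethyl group stays on C4.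

The path is followed by its energies and by the bonds. For the energies, energies are given in electronic energy at B3LYP-D3(BJ)/def2-SVP in the gas phase and a barrier is counted from the complex of the two partners, unless something else is named. For the bonds, by bond order is meant the Wiberg bond order in the IAO basis, by charge the IAO charge. The path has a single stage.

Where does the transition state lie? The transition state comes at 47% of the stretch of the path in which the bonds change. At that saddle point, the bonds to look at are C9-S6 and N2-C4: at 47% of the stretch of the path in which the bonds change, the electronic energy at B3LYP-D3(BJ)/def2-SVP in the gas phase is 9.9 kcal/mol above the complex of the two partners, with C9-S6 at 2.48 Å (bond order 0.31), N2-C4 at 2.14 Å (0.35). How far have the two forming bonds come there? Early or late is judged here by the bond orders: on average the two forming bonds have come 34% of their way at the transition state (early under 40%, late over 60%), which makes it early; the place on the way, in per cent of the stretch, is a second measure. Which of them has come further at the transition state? N2-C4 and C9-S6 are about equally far along at the transition state.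

How high is the barrier? The calculation gives a 9.9 kcal/mol barrier in electronic energy above the complex of the two partners at B3LYP-D3(BJ)/def2-SVP in the gas phase. Beside it stands an 11.5 kcal/mol barrier in electronic energy above the complex of the two partners at ωB97M-V/def2-TZVP//B3LYP-D3(BJ)/def2-SVP in the gas phase.

Do C9-S6 and N2-C4 change one after the other, or together? Along the path N2-C4 and C9-S6 change together. Where is each of them half changed? N2-C4 is half changed at 58% of the stretch of the path in which the bonds change, and C9-S6 is half changed at 59% of that stretch.

Next on the path, the bonds to look at are again C9-S6 and N2-C4: at 76% of the stretch of the path in which the bonds change, the electronic energy at B3LYP-D3(BJ)/def2-SVP in the gas phase is 0.9 kcal/mol above the complex of the two partners, with C9-S6 at 2.19 Å (bond order 0.68), N2-C4 at 1.78 Å (0.73). The point at 76% of that stretch is not the path's end: its energy stands 17.5 kcal/mol above the minimum at the product end of the path. The step has a -16.6 kcal/mol reaction energy in electronic energy between the minima at the two ends of the path at B3LYP-D3(BJ)/def2-SVP in the gas phase. For steps of this kind the more reliable ωB97M-V/def2-TZVP puts the reaction energy about 8 kcal/mol lower than B3LYP-D3(BJ)/def2-SVP does, which would make it about -25 kcal/mol for this step.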